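`[O:2]1[CH2:6][CH2:5][C@@H:9]2[CH2:4][C@H:7]12`

Three bonds have to break in this step: C4-C9, C5-C6 and O2-C7. The reactant `[O:2]1[CH2:6][CH2:5][C@@H:9]2[CH2:4][C@H:7]12` carries a five-membered ring made of O2, C6, C5, C9 and C7, and a three-membered ring made of C9, C4 and C7; the two rings share the bond between C9 and C7. When C5-C6 is lost and O2-C7 is lost, the atoms O2 and C6 leave as a fragment of their own, and C6-O2 rises to a double bond, which gives `C=O`. The four carbon atoms that remain are C5, C9, C7 and C4. C4-C9 breaks, which opens the three-membered ring, C9-C5 rises to a double bond and C4-C7 rises to a double bond. The result is the open chain `[CH2:5]=[CH:9][CH:7]=[CH2:4]`. No new bond forms between atoms that were apart. At the saddle point the reacting atoms form a ring of six atoms.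

How high is the barrier for giving up three single bonds in the same step? How much energy separates the two ends of the path? And how does each of these numbers depend on the level at which it is evaluated? The saddle point and the minima on both sides were optimised at B3LYP-D3(BJ)/def2-SVP, and every other level is a single point on those geometries. As a convention, energies are given in electronic energy at B3LYP-D3(BJ)/def2-SVP in the gas phase, unless something else is named, and a barrier is counted from the minimum at the reactant end of the path. For the geometry's own level the calculation gives a barrier of 69.7 kcal/mol in electronic energy above the minimum at the reactant end of the path at B3LYP-D3(BJ)/def2-SVP in the gas phase. Across the step it finds a reaction energy of 16.8 kcal/mol in electronic energy between the minima at the two ends of the path at B3LYP-D3(BJ)/def2-SVP in the gas phase.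

The next level to consult carries the same name without the dispersion term. The result there is a barrier of 70.5 kcal/mol in electronic energy above the minimum at the reactant end of the path at B3LYP/def2-SVP//B3LYP-D3(BJ)/def2-SVP in the gas phase. As for the shift, set against B3LYP-D3(BJ)/def2-SVP, B3LYP/def2-SVP//B3LYP-D3(BJ)/def2-SVP moves the barrier, counted from the minimum at the reactant end of the path, by 0.8 kcal/mol, which counts as about the same, both in electronic energy in the gas phase. The two ends of the path are separated by a reaction energy of 15.8 kcal/mol in electronic energy between the minima at the two ends of the path at B3LYP/def2-SVP//B3LYP-D3(BJ)/def2-SVP in the gas phase.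

The third level differs in both parts of its name. The single points yield a barrier of 76.2 kcal/mol in electronic energy above the minimum at the reactant end of the path at ωB97M-V/def2-TZVP//B3LYP-D3(BJ)/def2-SVP in the gas phase. For the whole step they yield a reaction energy of 21.1 kcal/mol in electronic energy between the minima at the two ends of the path at ωB97M-V/def2-TZVP//B3LYP-D3(BJ)/def2-SVP in the gas phase. For this saddle point, set against B3LYP-D3(BJ)/def2-SVP, ωB97M-V/def2-TZVP//B3LYP-D3(BJ)/def2-SVP raises the barrier, counted from the minimum at the reactant end of the path, by 6.5 kcal/mol, both in electronic energy in the gas phase.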